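`CC[C:5]1=[C:2](Cl)[CH2:7][O:6][C:3](=O)[CH2:4]1`

Ring first. C5 carries the ethyl group and C2 the chlorine, those two share the ring double bond, C7 is a methylene on C2, C4 is a methylene on C5, and the ester group closes the ring through C3 and O6. Drawn with labels: `CC[C:5]1=[C:2](Cl)[CH2:7][O:6][C:3](=O)[CH2:4]1>>CC[C:5]([C:2](Cl)=[CH2:7])=[CH2:4].O=[C:3]=[O:6]`. The ring on the left has six atoms.

Reading across the arrow, C4-C3 breaks and C7-O6 breaks. C4-C5 rises to a double bond, C2-C7 rises to a double bond, O6-C3 rises to a double bond, and C5-C2 drops to a single bond. C3 leaves with O6 and the carbonyl oxygen as carbon dioxide. What stays is a diene with the ethyl group on C5 and the chlorine on C2.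

As drawn, from left to right, this step is a retro-hetero-Diels-Alder loss of carbon dioxide from a 3,6-dihydro-2-pyranone to a diene.

The saddle point and the minima on both sides were optimised at B3LYP-D3(BJ)/def2-SVP, and every other level below is a single point on those geometries. Open questions for later me: how high is the barrier, what is the reaction energy, and how far do both numbers differ from level to level?

Convention, stated once: the level is B3LYP-D3(BJ)/def2-SVP in the gas phase and the energies are given in electronic energy, unless something else is named; a barrier is counted from the reactant at its lowest located minimum. The starting value is a 39.9 kcal/mol barrier in electronic energy above the reactant at its lowest located minimum at B3LYP-D3(BJ)/def2-SVP in the gas phase. Across the arrow, the calculation has a reaction energy in electronic energy between the separate, relaxed molecules of the two sides at B3LYP-D3(BJ)/def2-SVP in the gas phase that comes to 4.2 kcal/mol.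

Keep the functional and swap the basis set. This single point brings a 38.8 kcal/mol barrier in electronic energy above the reactant at its lowest located minimum at B3LYP-D3(BJ)/6-31G(d)//B3LYP-D3(BJ)/def2-SVP in the gas phase. For the two sides of the arrow there is a reaction energy in electronic energy between the separate, relaxed molecules of the two sides at B3LYP-D3(BJ)/6-31G(d)//B3LYP-D3(BJ)/def2-SVP in the gas phase that comes to 5.1 kcal/mol. Against the starting value, in electronic energy in the gas phase, the change from B3LYP-D3(BJ)/def2-SVP to B3LYP-D3(BJ)/6-31G(d)//B3LYP-D3(BJ)/def2-SVP lowers the barrier, counted from the reactant at its lowest located minimum, by 1.1 kcal/mol.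

Now another functional, in two basis sets. The saddle point comes out with a 45.4 kcal/mol barrier in electronic energy above the reactant at its lowest located minimum at PBE0-D3(BJ)/def2-SVP//B3LYP-D3(BJ)/def2-SVP in the gas phase. The two sides have a reaction energy in electronic energy between the separate, relaxed molecules of the two sides at PBE0-D3(BJ)/def2-SVP//B3LYP-D3(BJ)/def2-SVP in the gas phase that comes to 11.2 kcal/mol. As a shift, in electronic energy in the gas phase, the change from B3LYP-D3(BJ)/def2-SVP to PBE0-D3(BJ)/def2-SVP//B3LYP-D3(BJ)/def2-SVP raises the barrier, counted from the reactant at its lowest located minimum, by 5.6 kcal/mol.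

Same functional, basis set swapped. That single point yields a 43.2 kcal/mol barrier in electronic energy above the reactant at its lowest located minimum at PBE0-D3(BJ)/def2-TZVP//B3LYP-D3(BJ)/def2-SVP in the gas phase. Its counterpart for the whole reaction is a reaction energy in electronic energy between the separate, relaxed molecules of the two sides at PBE0-D3(BJ)/def2-TZVP//B3LYP-D3(BJ)/def2-SVP in the gas phase that comes to 6.2 kcal/mol. Written as a shift, in electronic energy in the gas phase, the change from B3LYP-D3(BJ)/def2-SVP to PBE0-D3(BJ)/def2-TZVP//B3LYP-D3(BJ)/def2-SVP raises the barrier, counted from the reactant at its lowest located minimum, by 3.3 kcal/mol.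

Last one on my list is a third functional. On the same geometries there is a 47.2 kcal/mol barrier in electronic energy above the reactant at its lowest located minimum at M06-2X/def2-TZVP//B3LYP-D3(BJ)/def2-SVP in the gas phase. For the reaction as a whole, the calculation has a reaction energy in electronic energy between the separate, relaxed molecules of the two sides at M06-2X/def2-TZVP//B3LYP-D3(BJ)/def2-SVP in the gas phase that comes to 2.5 kcal/mol. And the shift: in electronic energy in the gas phase, the change from B3LYP-D3(BJ)/def2-SVP to M06-2X/def2-TZVP//B3LYP-D3(BJ)/def2-SVP raises the barrier, counted from the reactant at its lowest located minimum, by 7.3 kcal/mol.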